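The reaction as drawn is `CC(C)(Br)[C:5]#[CH:9].C1CO[BH:2]O1>>CC(C)(Br)[C:5](=[CH2:9])[B:2]1OCCO1`. On the left, C5 and C9 are joined by a triple bond. C5 carries a carbon that holds a bromine atom and two methyl groups, and C9 stands at the open end of the chain with one hydrogen of its own. In the other molecule, B2 carries H2 and two oxygen atoms. That molecule is a five-membered ring of one boron, two oxygens and two carbons.

Now read across the arrow. C5-B2 forms, C9-H2 forms, and B2-H2 breaks. C5-C9 is a triple bond on the left and a double bond on the right. Boron ends up on the carbon next to the bromine-bearing centre, and H2 ends up on the methylene end. The ring stays as drawn on both sides. As drawn, from left to right, this step is a hydroboration of an alkyne by a free monomeric borane, boron and hydrogen adding to one side over four centres.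

How high is the saddle point of this step? The saddle point and the minima on both sides were optimised at B3LYP-D3(BJ)/def2-SVP, and every other level named here is a single point on those structures. The level is B3LYP-D3(BJ)/def2-SVP in the gas phase, the energies are given in electronic energy and a barrier is counted from the separated molecules, unless something else is named. For the saddle point itself, the calculation finds a 29.3 kcal/mol barrier at B3LYP-D3(BJ)/def2-SVP in the gas phase, in electronic energy, above the separated molecules.

What do the other levels give for this saddle point? Leaving the basis set as it is and taking away the dispersion term yields a 36.7 kcal/mol barrier at B3LYP/def2-SVP//B3LYP-D3(BJ)/def2-SVP in the gas phase, in electronic energy, above the separated molecules. Keeping the dispersion term and exchanging the basis set yields a 31.1 kcal/mol barrier at B3LYP-D3(BJ)/6-31G(d)//B3LYP-D3(BJ)/def2-SVP in the gas phase, in electronic energy, above the separated molecules. Exchanging functional and basis set at once brings a 32.8 kcal/mol barrier at ωB97X-D/def2-TZVP//B3LYP-D3(BJ)/def2-SVP in the gas phase, in electronic energy, above the separated molecules.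

And the step as a whole, from the two molecules on the left to the one molecule on the right? The optimised minima have a -53.8 kcal/mol reaction energy at B3LYP-D3(BJ)/def2-SVP in the gas phase, in electronic energy, between the separate, relaxed molecules of the two sides. With the dispersion term taken away, the figure is a -47.1 kcal/mol reaction energy at B3LYP/def2-SVP//B3LYP-D3(BJ)/def2-SVP in the gas phase, in electronic energy, between the separate, relaxed molecules of the two sides. With the basis set exchanged, the calculation has a -53.7 kcal/mol reaction energy at B3LYP-D3(BJ)/6-31G(d)//B3LYP-D3(BJ)/def2-SVP in the gas phase, in electronic energy, between the separate, relaxed molecules of the two sides. With functional and basis set both exchanged, the entry is a -50.3 kcal/mol reaction energy at ωB97X-D/def2-TZVP//B3LYP-D3(BJ)/def2-SVP in the gas phase, in electronic energy, between the separate, relaxed molecules of the two sides.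

How large is each shift in the barrier, measured against the level of the optimisation? The dispersion term comes in the same order as before, as a contribution of its own. At B3LYP-D3(BJ)/def2-SVP, in electronic energy, the D3(BJ) dispersion term lowers the barrier, counted from the separated molecules, by 7.4 kcal/mol. The next question concerns the basis set alone. Going from B3LYP-D3(BJ)/def2-SVP to B3LYP-D3(BJ)/6-31G(d)//B3LYP-D3(BJ)/def2-SVP, in electronic energy in the gas phase, raises the barrier, counted from the separated molecules, by 1.8 kcal/mol. One shift remains open, the one where both names change. Going from B3LYP-D3(BJ)/def2-SVP to ωB97X-D/def2-TZVP//B3LYP-D3(BJ)/def2-SVP, in electronic energy in the gas phase, raises the barrier, counted from the separated molecules, by 3.5 kcal/mol.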